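Bonds first, on this step: `N#CC1=C(N)Oc2ccccc2[C@H]1C[C:4](c1ccccc1)=[O:2].[RuH2:1]<-1<-2(<-[P](C)(CC[NH:3]2CC[P]1(C)C)C)<-[C-]#[O+]>>N#CC1=C(N)Oc2ccccc2[C@H]1C[C@@H:4](c1ccccc1)[O-:2].[RuH+:1]<-1<-2(<-[P](C)(CC[NH:3]1CC[P]2(C)C)C)<-[C-]#[O+]`. In the drawing C4-H1 forms, and Ru1-H1 breaks. The step is the shift of a hydride from a pincer complex of ruthenium to a carbonyl group, as far as the ion pair. At the start Ru1 bears carbon monoxide and an amine pincer with two dimethylphosphino arms. The source of energies and structures is a neural network potential named OrbMol v2.

Now the metal side, as I read it. Ru1 holds H1 and a further hydride without a label, and N3 is the central nitrogen of the pincer, bonded to Ru1 and carrying H3. Each dimethylphosphino arm reaches N3 through an ethylene link. The organic side is a ketone. C4 carries O2, a phenyl ring and a methylene group, and that methylene leads to a benzopyran ring bearing an amino group and a cyano group, with a stereocentre at the ring carbon holding the methylene. The atoms to watch are Ru1, H1, C4, O2, H3 and N3. In the drawn end, C4 is a new stereocentre with the former H1, O2, the phenyl ring and the methylene around it, O2 is an alkoxide, and the ruthenium fragment is a cation.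

The drawing leaves several things open. Where does H1 sit between Ru1 and C4 at the top of the barrier? Has O2 found H3 by then? What angles do the moving hydrogens make there? Once the hydride has moved, does H1 part from Ru1 entirely, and what becomes of H3 and the ions? What does the step cost, and where does the end lie against the start?

Now the shapes, in order. The two drawn molecules form a single complex at the start. No bond lengths are given for the start and the end, as too few were checked. At the top of the barrier C4-H1 reads 1.63 Å, and at the top of the barrier Ru1-H1 comes to 1.76 Å. O2···H3 is 1.95 Å at the top of the barrier, and N3-H3 is 1.02 Å at the top of the barrier. O2-C4 is 1.25 Å at the top of the barrier, and Ru1-N3 is 2.20 Å at the top of the barrier. The angle Ru1-H1-C4 measures 143° at the top of the barrier, and the angle N3-H3-O2 is 137° at the top of the barrier. At the end H1 still bridges to Ru1, although the drawing gives no bond. At the end H3 is still on N3 and holds O2, and the two ions lie together as a pair.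

Then the energies. OrbMol v2 approximates ωB97M-V/def2-TZVPD, and a small network trained at that level on like steps corrected the electronic energies. Zero-point energy is left out of the electronic energies, and a hydrogen moves in this step. Counting starts at the first minimum, in gas-phase electronic energy. The step passes through a saddle point 5.7 kcal/mol above the start. The start is one located arrangement of the partners, in one conformer, which need not be the lowest. The end minus the start is -0.4 kcal/mol, too little to call one the lower. This is a single step of the cycle, from a complex treated as already formed.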